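Start with what sits on the reacting atoms in `C/[N:4]=[CH:1]/[O:9][C:7](=O)c1ccc(C(F)(F)F)cc1>>C[N:4]([CH:1]=[O:9])[C:7](=O)c1ccc(C(F)(F)F)cc1`. N4 carries a methyl group and is double bonded to C1, which bears one hydrogen and O9. O9 is joined to C7, a carbonyl carbon that also bears a benzene ring with a trifluoromethyl group para to it. What has to change? N4-C7 forms and O9-C7 breaks, while C1-O9 rises to a double bond and C1-N4 drops to a single bond.

As drawn, from left to right, this step is a Mumm rearrangement.

What barrier might you look for from the drawing alone? The forecaster reasoned that the lone pair of N4 would start poorly aligned with the carbonyl at C7, which would raise the barrier. It reasoned that the trifluoromethyl group should make C7 more electrophilic and that the methyl group should make N4 a better nucleophile. Each of these was expected to trim the barrier. The forecaster judged O9 to be a good internal leaving group.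

And the energy of the whole step? The forecaster reasoned that two carbonyl groups sharing the lone pair of N4 should stabilise the product. It argued that trading a carbon-nitrogen double bond and a carbon-oxygen single bond for a carbon-oxygen double bond and a carbon-nitrogen single bond should pay off as well. It expected a clearly downhill step.

Now, what does "the barrier" mean? One saddle point can carry several correct numbers, so you have to fix the convention. Barriers are counted from the reactant at its lowest located minimum; unless something else is named they are given in electronic energy, in the gas phase, at ωB97M-V/def2-TZVP//B3LYP-D3(BJ)/def2-SVP. On that footing the calculation arrives at a barrier in electronic energy above the reactant at its lowest located minimum at ωB97M-V/def2-TZVP//B3LYP-D3(BJ)/def2-SVP in the gas phase that comes to 24.2 kcal/mol. The blind forecast of 28.0 kcal/mol for the barrier in electronic energy above the reactant at its lowest located minimum at ωB97M-V/def2-TZVP//B3LYP-D3(BJ)/def2-SVP in the gas phase came out 3.8 kcal/mol too high.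

Now walk through the kinds of energy. Zero-point energy brings you to a barrier in electronic energy with zero-point energy above the reactant at its lowest located minimum at ωB97M-V/def2-TZVP//B3LYP-D3(BJ)/def2-SVP in the gas phase that comes to 23.3 kcal/mol. Enthalpy gives a barrier in enthalpy above the reactant at its lowest located minimum at ωB97M-V/def2-TZVP//B3LYP-D3(BJ)/def2-SVP in the gas phase that comes to 23.1 kcal/mol. Free energy then yields a barrier in free energy (harmonic, 1 atm) above the reactant at its lowest located minimum at ωB97M-V/def2-TZVP//B3LYP-D3(BJ)/def2-SVP in the gas phase that comes to 23.0 kcal/mol.

What is the treatment of low modes after Grimme? Each vibration's entropy lies between that of a harmonic oscillator and that of a free rotor, the softer the vibration the closer to the rotor, while zero-point energy and enthalpy stay harmonic. With that treatment you find a barrier in free energy (low modes after Grimme, 1 atm) above the reactant at its lowest located minimum at ωB97M-V/def2-TZVP//B3LYP-D3(BJ)/def2-SVP in the gas phase that comes to 23.2 kcal/mol. On the other standard state, the harmonic treatment shows a barrier in free energy (harmonic, 1 M) above the reactant at its lowest located minimum at ωB97M-V/def2-TZVP//B3LYP-D3(BJ)/def2-SVP in the gas phase that comes to 23.0 kcal/mol. The low-mode treatment there shows a barrier in free energy (low modes after Grimme, 1 M) above the reactant at its lowest located minimum at ωB97M-V/def2-TZVP//B3LYP-D3(BJ)/def2-SVP in the gas phase that comes to 23.2 kcal/mol.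

What about the level of theory? Keeping the structures of the saddle point and of the minima on both sides as B3LYP-D3(BJ)/def2-SVP gave them, the barrier in electronic energy above the reactant at its lowest located minimum in the gas phase is 22.4 kcal/mol at B3LYP-D3(BJ)/def2-SVP, 27.7 kcal/mol at M06-2X/6-31G(d), 24.1 kcal/mol at ωB97X-D/def2-TZVP and 24.2 kcal/mol at ωB97M-V/def2-TZVP. Set against the geometry's own level, in electronic energy in the gas phase, the change from B3LYP-D3(BJ)/def2-SVP to M06-2X/6-31G(d)//B3LYP-D3(BJ)/def2-SVP raises the barrier, counted from the reactant at its lowest located minimum, by 5.2 kcal/mol. Next to that, in electronic energy in the gas phase, the change from B3LYP-D3(BJ)/def2-SVP to ωB97X-D/def2-TZVP//B3LYP-D3(BJ)/def2-SVP raises the barrier, counted from the reactant at its lowest located minimum, by 1.7 kcal/mol.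

Where does the step lead? The path ends with a -15.5 kcal/mol reaction energy in electronic energy between the minima at the two ends of the path at ωB97M-V/def2-TZVP//B3LYP-D3(BJ)/def2-SVP in the gas phase. The geometry's own level shows a -17.6 kcal/mol reaction energy in electronic energy between the minima at the two ends of the path at B3LYP-D3(BJ)/def2-SVP in the gas phase. The calculation also reports a -17.4 kcal/mol reaction energy in electronic energy between the separate, relaxed molecules of the two sides at ωB97M-V/def2-TZVP//B3LYP-D3(BJ)/def2-SVP in the gas phase. The blind forecast of -16.0 kcal/mol for the reaction energy in electronic energy between the separate, relaxed molecules of the two sides at ωB97M-V/def2-TZVP//B3LYP-D3(BJ)/def2-SVP in the gas phase came out 1.4 kcal/mol too high, which counts as a hit.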